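Which bonds have to be made, and which have to change, between the labelled atoms of `CC(=O)/[CH:6]=[N+:3](/C)[O-:8].O=C[CH:1]=[CH2:2]>>CC(=O)[C@@H:6]1[N:3](C)[O:8][C@@H:1](C=O)[CH2:2]1`?

The step drawn here, read from left to right, is a 1,3-dipolar cycloaddition of a nitrone to an alkene.

What does the nitrone bring to the step? In `CC(=O)/[CH:6]=[N+:3](/C)[O-:8]` the reacting atoms run C6, N3, O8. C6 is double-bonded to N3, and N3 is singly bonded to O8. N3 carries the positive formal charge and O8 the negative one. N3 also bears a methyl group. C6 bears one hydrogen and an acetyl group, so the carbonyl carbon of that group stands directly on a reacting atom.

What does the alkene bring? In `O=C[CH:1]=[CH2:2]` the double bond joins C1 and C2. C2 is a methylene end, with two hydrogens and no other group. C1 bears one hydrogen and a formyl group, so a second carbonyl stands directly on a reacting atom, this time on the alkene.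

Which new bonds join the two partners? C6-C2 forms, linking the carbon end of the nitrone to the methylene end of the alkene. O8-C1 forms, linking the oxygen of the nitrone to the carbon that bears the formyl group. Exactly these two bonds are new, and no bond is lost outright.

What becomes of the bonds already there? C6-N3 drops to a single bond. C2-C1 drops to a single bond. N3-O8 is drawn as a single bond on each side of the arrow. The formal charges on N3 and O8 are gone in the product.

What stands at the end? The product `CC(=O)[C@@H:6]1[N:3](C)[O:8][C@@H:1](C=O)[CH2:2]1` is a neutral five-membered ring, running C6, N3, O8, C1, C2 and back to C6. In that ring N3 keeps its methyl group, C6 keeps its acetyl group and C1 keeps its formyl group, while C2 is a methylene between C6 and C1. C6 and C1 each hold one hydrogen, and both are drawn as stereocentres.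

What shape do the reacting atoms take on the way? At the saddle point they form a ring of five atoms, and its shape is endo.

Energies are electronic, at B3LYP-D3(BJ)/def2-SVP in the gas phase, counted from the complex of the two partners; how far a bond has come means the share made of its change in Wiberg bond order between the path's two ends. This step's barrier is 12.2 kcal/mol and its reaction energy -16.3 kcal/mol. The saddle point has C6-C2 at 1.99 Å (bond order 0.50) and O8-C1 at 2.25 Å (bond order 0.27). There the two forming bonds have come 39% of their way on the mean; in its class, 415 steps computed alike, the median is 39% and eight of ten lie between 30% and 42%: this step lies inside that span. Halved at the median of their reaction energies, -20.9 kcal/mol, these steps show a median of 37% at the saddle points of the more downhill half and of 41% in the other half: in this class the bonds have come less far at the saddle points of the more downhill steps; this step is of the less downhill half. The 87 classes computed alike, cut in three by their median reaction energies: in the most downhill third (-107.9 kcal/mol to -31.5 kcal/mol) the classes' saddle points lie at a median of 27%, in the middle third at 39%, in the third at the uphill end (-9.5 kcal/mol to +39.7 kcal/mol) at 51%; this step's class, at -20.9 kcal/mol, is of the middle third; for related steps textbooks know this direction, the more downhill the earlier the saddle point, as the Hammond postulate. Eight of ten or more of the steps of this step's class keep within 9 points of its median; allow for as much on a next step of the class; less far the more downhill that next step is.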